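The question asks first for the bonds that form and break, and the drawing of the step answers it. `[Pd+:3]<-1<-2([c:6]3cc(Cl)cc(c3)C(Nc3ccc(cc3)-c3ccnc(c3)C)=O)(<-[CH2:4]=[CH2:1]2)<-[P:2](c2ccccc2[P:5]1(C)C)(C)C>>[Pd+:3]<-12(<-[P:2](C)(c3ccccc3[P:5]1(C)C)C)<-[c:6]1(cc(C(Nc3ccc(-c4cc(ncc4)C)cc3)=O)cc(c1)Cl)[CH2:4][CH2:1]2`. As drawn, C6-C4 forms, Pd3-C4 breaks and Pd3-C6 loosens, while C1-C4 drops from a double to a single bond and Pd3-C1 goes from a dative to a single bond. As drawn, the step is an insertion of an alkene into a bond between cationic palladium and an aryl carbon. The atoms C1 and C4 are the ethene carbons, and C6 belongs to a benzene ring that also carries a chlorine and an amide group. OrbMol v2 (a neural network potential) produced both energies and geometries. In the starting complex Pd3 bears bis(dimethylphosphino)benzene. Pd3 also carries C6 of the aryl group and the ethene carbons C1 and C4 in one side-on hold, with P2 and P5 completing its set of ligands. The amide nitrogen bears a further benzene ring, and that ring bears a methylpyridine ring, at the far end of the aryl group from Pd3. The chlorine, the amide and the methylpyridine ring stay attached as they are at both ends of the step.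

The drawing leaves several questions open. Is the charge on the complex balanced by a partner ion? The complex is a singly charged cation, treated without a counterion. Which atoms lie opposite the carbons on Pd3? On Pd3, C6 lies opposite P2 at the start and C1 opposite P5 at the end; forms with the ligands rearranged were not computed. Must the alkene turn before it can meet C6? At the start the alkene already lies near the plane of the other ligands, and the cost of turning it from an upright form is not counted. Does C6 leave the metal once C4 is attached to it? At the end C6 still fills a site on Pd3, and the drawing gives this looser hold as an arrow.

The shape can now be followed through the step, beginning with the new bond. C6-C4 runs from 2.72 Å through 2.04 Å at the saddle to 1.52 Å. Before the step Pd3-C6 is 2.06 Å, at the saddle point 2.14 Å. Pd3-C4 passes from 2.33 Å through 2.31 Å in the transition state to 2.70 Å. Before the step C1-C4 is 1.36 Å, at the transition state 1.43 Å, after the step 1.53 Å. At the saddle point Pd3-C1 is 2.11 Å, after the step 2.06 Å. The end structure contains a ring made of Pd3, C6, C4 and C1. The phosphorus atoms complete the picture. Pd3-P2 moves from 2.34 Å through 2.27 Å at the saddle to 2.21 Å. At the transition state Pd3-P5 is 2.31 Å; it is 2.26 Å before the step and 2.36 Å after the step. The angle P2-Pd3-P5 is 86° before the step, 86° at the saddle and 87° after the step.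

OrbMol v2 approximates ωB97M-V/def2-TZVPD; a small network taught at that level on similar steps corrected the electronic energies. With the shape in hand, the energies remain to be read. Barriers count from the first minimum, in gas-phase electronic energy, if nothing else is said. The forward step costs a barrier that comes to 9.6 kcal/mol in electronic energy. The barrier is that of a single initial conformer. The step also carries a free energy barrier of 10.6 kcal/mol at 298 K and one atmosphere (low modes after Grimme). The thermal terms stem from the uncorrected potential. The second minimum sits 16.6 kcal/mol below the first in electronic energy. The profile also holds 26.2 kcal/mol in electronic energy for the reverse step. In free energy at 298 K, end minus start is -15.5 kcal/mol.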